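The forecaster thought of charge before anything else on seeing the left side of this reaction. Here is the step as drawn: `Cc1cccc(C)c1NC(=O)[C@H](C)[N@@H+:9](Cc1ccccc1)[C@@:8](Oc1ccccc1)(OC(C)(C)C)[O-:11].c1c[nH:10][c:4](cc1)=[O:7]>>c1cccc(O[C@@:8]([N:9]([C@@H](C)C(Nc2c(cccc2C)C)=O)Cc2ccccc2)([OH:11])OC(C)(C)C)c1.[OH:7][c:4]1cccc[n:10]1`. The step is a proton relay by way of 2-pyridone that turns a zwitterionic tetrahedral adduct into the neutral one.

On the left, N9 carries H9 and a formal positive charge, and O11 on C8 carries a formal negative charge. C8 also bears a phenoxy group and a tert-butoxy group, and N9 bears a benzyl group. In the pyridone, a six-membered ring, N10 carries H10 and C4 carries O7. Two bonds must form, O11-H10 and H9-O7, and two must break, N9-H9 and N10-H10. In the products, N9 and O11 are neutral, and the former H9 sits on O7.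

The forecaster reasoned that the charge-separated adduct should be very unstable. It reasoned that removing the charge separation should release a great deal of energy. That energy should more than pay for moving the pyridone to its less favoured hydroxy tautomer. The forecaster expected a strongly downhill step with an early, low transition state. It also expected the reactants to sit tightly paired and well organised, with little reorganisation needed. The forecaster concluded that the barrier should be low.

The forecaster then turned to the two protons. It reasoned that the oxyanion should be the strongest driving force. H10 should therefore run ahead and leave N10-H10 noticeably stretched. The forecaster expected H9 to come after, as the ring nitrogen gained anionic character and O7 became more basic. H9 should belong mostly to N9 in the transition state, but O7 should draw it in closely.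

Energies and coordinates were produced by the neural network potential OrbMol v2. Numbers mean gas-phase electronic energy, counted from the minimum at the start of the path, unless noted; at the start of the path the molecules lie together as a single complex.

For the whole step, the calculation gives a reaction energy of 0.4 kcal/mol, between the minima at either end, where the products remain together as one complex. At this level, and between these minima, the forecaster's guess of a strongly downhill step did not hold. The climb to the saddle point comes out as a barrier of 6.4 kcal/mol. The blind forecast of 3.0 kcal/mol for the barrier lies 3.4 kcal/mol under the calculated value. The path was traced from a single initial conformer.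

Now the geometry, picture by picture. The reactant side has N9-H9 measuring 1.04 Å at the start of the path, and beside it an N10-H10 distance of 1.05 Å in the path's first minimum. The product side has O11-H10 measuring 1.00 Å at the path's end, and beside it an H9-O7 distance of 1.00 Å at the product end.

On the H9 side, the saddle point shows N9-H9 of length 1.17 Å in the transition structure and an H9-O7 distance of 1.36 Å at the transition state. The forecast of 1.40 Å for H9-O7 is 0.04 Å longer than the calculated value.

GFN2-xTB gave the Wiberg bond orders. For this same proton, the computed structure shows N9-H9 with a bond order of 0.58 in the transition state and H9-O7 with a bond order of 0.30. Away from the moving protons, the saddle point has C8-O11 with a bond order of 1.08 and O7-C4 with a bond order of 1.33.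

On the H10 side, the saddle point has O11-H10 with a bond order of 0.65 and N10-H10 with a bond order of 0.20. The distances on this side are an O11-H10 distance of 1.06 Å at the transition state and an N10-H10 distance of 1.52 Å at the saddle point. The forecast of 1.25 Å for N10-H10 is 0.27 Å shorter than the calculated value. The potential stands in for ωB97M-V/def2-TZVPD. One shift fitted to DFT on related steps lowered the energy of the saddle point by three tenths of a kcal/mol.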